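On seeing the structures, the forecaster thought of an ene-type hydrogen transfer. It reasoned that the ring bond of the small carbocycle would play the part that a double bond plays in the ordinary version of that reaction.

What the drawings show is plain enough. Partner A is `C[CH:1]1C[C:4]1([NH2:5])C#N`, which bears C1, C4, N5 and H5, and partner B is `[CH:7]#[CH:2]`, which bears C2 and C7. The whole change is `C[CH:1]1C[C:4]1(C#N)[NH2:5].[CH:7]#[CH:2]>>[H]/[N:5]=[C:4](/C#N)C[CH:1](C)[CH:2]=[CH2:7]`. The amine hydrogen H5 leaves nitrogen, so N5-H5 breaks, and C7-H5 forms at one end of the alkyne. At the other end C1-C2 forms, while the ring bond C1-C4 breaks and the three-membered ring opens. What is left is an imine carbon that still carries the cyano group, and a vinyl group on the carbon that carries the methyl group. The reacting atoms form a ring of six atoms at the transition state.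

For the barrier, the forecaster reasoned that opening a small ring should help the carbon-carbon cleavage. It thought that the cyano group on C4 would stabilise the imine as it develops. Against that, the forecaster judged the alkyne to be a poor acceptor for hydrogen, and it expected the bond from nitrogen to hydrogen to be strong. Weighing help against cost, the forecaster concluded that the climb would be that of a hard but feasible thermal step.

For the geometry, the forecaster expected the hydrogen to sit roughly midway in its transfer, with a bias toward nitrogen. It argued that the more electronegative donor should keep a tighter grip on the hydrogen. The ring bond was expected to be clearly stretched and the new carbon-carbon contact still long. From this the forecaster inferred that the transition state would be central.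

Now to the calculation, geometry to begin with. On the acceptor side of the moving hydrogen, the optimised saddle point has C7-H5 measuring 1.55 Å at the transition state, against C7-H5 measuring 1.09 Å at the product end of the path. On this distance, the blind forecast of 1.50 Å for C7-H5 at the transition state is 0.05 Å shorter than the calculated value and counts as a hit. On the donor side, the same structure shows N5-H5 measuring 1.15 Å, starting from N5-H5 measuring 1.02 Å at the reactant end of the path. The blind forecast of 1.25 Å for N5-H5 at the transition state is 0.10 Å longer than the calculated value and counts as a hit. The carbon skeleton is described by C1-C4 measuring 2.10 Å and C1-C2 measuring 2.28 Å. The saddle point carries a single imaginary frequency of 770i cm-1, and of the stretching of the four forming and breaking bonds in the imaginary mode, C7-H5 makes up 64%.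

How far has each bond come? A word on terms: by bond order is meant the Wiberg bond order in the IAO basis, by charge the IAO charge. For the hydrogen, N5-H5 stands at 32% of its change in bond order at the transition state, and C7-H5 stands at 29% of its change in bond order. For the ring bond, C1-C4 stands at 61% of its change in bond order, and for the new carbon-carbon bond, C1-C2 stands at 37% of its change in bond order. Over the set, the four forming and breaking bonds have made 40% of their change in bond order on average. As for the look of the saddle point, the blind forecast that the transition state would be central does not hold: the transition state is early.

That leaves the height of the climb. The convention is this: unless something else is named, an energy here is an electronic energy at B3LYP-D3(BJ)/def2-SVP in the gas phase, and a barrier is counted from the complex of the two partners. The path from end to end has a reaction energy in electronic energy between the minima at the two ends of the path at B3LYP-D3(BJ)/def2-SVP in the gas phase that comes to -48.8 kcal/mol. To get over the top, the pair must pass a barrier of 45.0 kcal/mol in electronic energy above the complex of the two partners at B3LYP-D3(BJ)/def2-SVP in the gas phase. Set against that number, the blind forecast of 36.0 kcal/mol for the barrier in electronic energy above the complex of the two partners at B3LYP-D3(BJ)/def2-SVP in the gas phase lies 9.0 kcal/mol under the calculated value. This step's barrier is better taken from ωB97M-V/def2-TZVP, which on the same geometries gives 57.2 kcal/mol.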